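Start with the bonds in `COC[C:7]([C-:9](C#N)[N+:3](C)=[CH2:4])=[O:8]>>COC[C:7]1=[C:9](C#N)[N:3](C)[CH2:4][O:8]1`: C4-O8 has to form, and the drawing shows no bond that breaks outright. What else has to change? C9-C7 rises to a double bond, N3-C4 drops to a single bond, and C7-O8 drops to a single bond. Look at the right-hand side and you see a ring of five atoms, C7, C9, N3, C4 and O8, with the cyano group on C9, the methyl group on N3 and the methoxymethyl group on C7. On the left the same atoms form an open chain, with a formal positive charge on N3 and a formal negative charge on C9.

As drawn, from left to right, this step is a ring closure of an acyl azomethine ylide to a 4-oxazoline.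

The saddle point and the minima on both sides were optimised at B3LYP-D3(BJ)/def2-SVP, and every other level you meet here is a single point on those geometries. Two questions are open. How high is the barrier to closing the ring? And what number does each level give for it?

You need a convention before any energy: unless something else is named, an energy here is an electronic energy at B3LYP-D3(BJ)/def2-SVP in the gas phase, and a barrier is counted from the reactant at its lowest located minimum. Begin with the level that found the geometries. The step has a barrier in electronic energy above the reactant at its lowest located minimum at B3LYP-D3(BJ)/def2-SVP in the gas phase that comes to 9.4 kcal/mol. For the whole step you get a reaction energy in electronic energy between the separate, relaxed molecules of the two sides at B3LYP-D3(BJ)/def2-SVP in the gas phase that comes to -2.6 kcal/mol.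

Now keep the basis set and take another functional. What does PBE0-D3(BJ)/def2-SVP give? This single point carries a barrier in electronic energy above the reactant at its lowest located minimum at PBE0-D3(BJ)/def2-SVP//B3LYP-D3(BJ)/def2-SVP in the gas phase that comes to 8.3 kcal/mol. The two ends of the step come out with a reaction energy in electronic energy between the separate, relaxed molecules of the two sides at PBE0-D3(BJ)/def2-SVP//B3LYP-D3(BJ)/def2-SVP in the gas phase that comes to -6.7 kcal/mol.

Stay with that basis set for one further functional, in ωB97X-D/def2-SVP. Here you have a barrier in electronic energy above the reactant at its lowest located minimum at ωB97X-D/def2-SVP//B3LYP-D3(BJ)/def2-SVP in the gas phase that comes to 8.6 kcal/mol. In electronic energy in the gas phase, the change from B3LYP-D3(BJ)/def2-SVP to ωB97X-D/def2-SVP//B3LYP-D3(BJ)/def2-SVP moves the barrier, counted from the reactant at its lowest located minimum, by 0.8 kcal/mol, which counts as about the same. For the two ends, the calculation has a reaction energy in electronic energy between the separate, relaxed molecules of the two sides at ωB97X-D/def2-SVP//B3LYP-D3(BJ)/def2-SVP in the gas phase that comes to -7.8 kcal/mol.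

What happens when you keep that functional and change the basis set? Take ωB97X-D/6-311+G(d,p), which gives a barrier in electronic energy above the reactant at its lowest located minimum at ωB97X-D/6-311+G(d,p)//B3LYP-D3(BJ)/def2-SVP in the gas phase that comes to 8.5 kcal/mol. In electronic energy in the gas phase, the change from B3LYP-D3(BJ)/def2-SVP to ωB97X-D/6-311+G(d,p)//B3LYP-D3(BJ)/def2-SVP moves the barrier, counted from the reactant at its lowest located minimum, by 0.9 kcal/mol, which counts as about the same. The whole step now comes to a reaction energy in electronic energy between the separate, relaxed molecules of the two sides at ωB97X-D/6-311+G(d,p)//B3LYP-D3(BJ)/def2-SVP in the gas phase that comes to -6.8 kcal/mol.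

One level remains, ωB97M-V/def2-TZVP. On the same saddle point you find a barrier in electronic energy above the reactant at its lowest located minimum at ωB97M-V/def2-TZVP//B3LYP-D3(BJ)/def2-SVP in the gas phase that comes to 7.6 kcal/mol. In electronic energy in the gas phase, the change from B3LYP-D3(BJ)/def2-SVP to ωB97M-V/def2-TZVP//B3LYP-D3(BJ)/def2-SVP lowers the barrier, counted from the reactant at its lowest located minimum, by 1.7 kcal/mol. And the ring closure as a whole? There you have a reaction energy in electronic energy between the separate, relaxed molecules of the two sides at ωB97M-V/def2-TZVP//B3LYP-D3(BJ)/def2-SVP in the gas phase that comes to -8.9 kcal/mol.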